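`C[C:6]1=[CH:8]C[CH:9]=[CH:2]1.FC(F)(F)[CH:4]=[O:7]>>C[C:6]1=[CH:2][C@H:9]2C[C@@H:8]1[O:7][C@H:4]2C(F)(F)F`

`N#C[C:6]1=[CH:8]C[CH:9]=[CH:2]1.FC(F)(F)[CH:4]=[O:7]>>N#C[C:6]1=[CH:2][C@H:9]2C[C@@H:8]1[O:7][C@H:4]2C(F)(F)F`

Taken from left to right as drawn, the one reaction is a hetero-Diels-Alder reaction of a diene with a heterodienophile and so is the other.

Same in both the methyl member and the cyano member: the aldehyde on the left-hand side, with C4 double-bonded to O7 and a trifluoromethyl group on C4. Its partner on that side is a five-membered carbon ring with the double bonds C6-C8 and C9-C2; a methylene carbon joins C8 to C9, and C2-C6 is the single bond between the two double bonds. The right-hand side of each member is one bicyclic molecule. Two bonds are new there: C9-C4 and C8-O7. They close a six-membered ring of C9, C2, C6, C8, O7 and C4, and the methylene carbon bridges C8 and C9. Three double bonds are gone: C6-C8, C9-C2 and C4-O7 each drops to a single bond, while C2-C6 rises to a double bond. The one changed group is the one on C6: methyl in the methyl member, cyano in the cyano member. On each side it sits directly on C6, an atom whose bonds change, and C6 is next to C8, one end of the C8-O7 bond.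

Two reaction energies within 1.0 kcal/mol of each other are too close to call; otherwise the more negative one is named as the lower; the four numbers rest on the structures optimised in the gas phase; what is compared throughout is the electronic reaction energy at B3LYP-D3(BJ)/def2-SVP; right-hand side less left-hand side, taken between the separate, relaxed molecules of the two sides: that is either member's reaction energy.

In the gas phase the methyl member shows a reaction energy of -19.9 kcal/mol, the cyano member one of -18.1 kcal/mol: the methyl member is lower in reaction energy by 1.8 kcal/mol.

For the reaction energy in a conductor-like polarizable continuum model of toluene the calculation returns -19.4 kcal/mol for the methyl member and -17.7 kcal/mol for the cyano member; the two differ by 1.7 kcal/mol, with the methyl member the lower.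

The difference, the cyano member's reaction energy less the methyl member's, is itself a reaction energy: that of a formal exchange, the cyano member's reaction run forwards and the methyl member's run backwards.

The shifts from the gas phase to the conductor-like model of toluene are +0.5 kcal/mol (the methyl member) and +0.4 kcal/mol (the cyano member); with its sign, the difference is +1.8 kcal/mol before and +1.7 kcal/mol after the change, 0.1 kcal/mol apart.

The count for this class covers 479 pairs built from 470 reactions: 0.3 kcal/mol is the median size of a difference's change, 1.1 kcal/mol that of a reaction energy's shift; in eight pairs out of ten the change is 0.7 kcal/mol or less; ranking is possible in the gas phase for 337 pairs: in the conductor-like model of toluene the ranking comes out the same in 324, opposite in none, too close to call in 13; this pair is part of that count.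

If the pair is a new one of this class, take the difference in the conductor-like model of toluene to be its value in the gas phase: within 0.7 kcal/mol of that value eight times out of ten; in 324 of the 337 ranked pairs the lower member stays the same; the 0.3 kcal/mol of a difference compares with 1.1 kcal/mol for a reaction energy on its own: at least double; the accuracy of the continuum model is not what these counts test.

This pair's own difference changes by 0.1 kcal/mol between the two settings, within the rule's 0.7 kcal/mol; the methyl member stays the lower member, in the gas phase and in the conductor-like model of toluene.

How often such an estimate holds was counted on some computed cases of the class; for further cases it may hold less often.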